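The bonds to make in `C[C:7](C)=[N+:3]=[N-:1].CCC[C:8]#[N:4]>>CCC[C:8]1=[N:4][N:1]=[N:3][C:7]1(C)C` are C7-C8 and N1-N4. C7 is the carbon of the diazo group and carries two methyl groups; C8 is the cyano carbon and carries the propyl chain. The triple bond C8-N4 ends up as a double bond in the product, and C7-N3 drops to a single bond. N3-N1 is drawn double on both sides. The plus on N3 and the minus on N1 are gone from the drawn product, and C7, N3, N1, N4 and C8 close a ring of five atoms.

The step drawn here, read from left to right, is a 1,3-dipolar cycloaddition of a diazo compound to a cyano group.

A chemist planning this step wants one figure for the climb, and a single computed saddle point offers several, each of them correct. How high does it stand in each kind of energy? From which starting point is the climb counted, and how far apart do the possible starting points lie? And where does the step end?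

Before any figure come the terms of the count. The setting, unless another is named: electronic energy, ωB97M-V/def2-TZVP//B3LYP-D3(BJ)/def2-SVP, the gas phase, with a barrier measured from the separated molecules. On those terms the saddle point of this step sits at a barrier of 19.3 kcal/mol in electronic energy above the separated molecules at ωB97M-V/def2-TZVP//B3LYP-D3(BJ)/def2-SVP in the gas phase.

Now go down the line of energy kinds, one at a time. Zero-point energy comes in next, and the calculation places the step at a barrier of 20.3 kcal/mol in electronic energy with zero-point energy above the separated molecules at ωB97M-V/def2-TZVP//B3LYP-D3(BJ)/def2-SVP in the gas phase. Enthalpy comes next, with a barrier of 19.6 kcal/mol in enthalpy above the separated molecules at ωB97M-V/def2-TZVP//B3LYP-D3(BJ)/def2-SVP in the gas phase. Going from electronic energy to enthalpy at B3LYP-D3(BJ)/def2-SVP in the gas phase moves the barrier, counted from the separated molecules, by 0.3 kcal/mol: the two values count as about the same. Free energy follows, and here the figure is a barrier of 32.5 kcal/mol in free energy (harmonic, 1 atm) above the separated molecules at ωB97M-V/def2-TZVP//B3LYP-D3(BJ)/def2-SVP in the gas phase. Going from electronic energy to free energy (harmonic, 1 atm) at B3LYP-D3(BJ)/def2-SVP in the gas phase raises the barrier, counted from the separated molecules, by 13.2 kcal/mol. The treatment of the low modes is the next choice, and it brings a barrier of 33.2 kcal/mol in free energy (low modes after Grimme, 1 atm) above the separated molecules at ωB97M-V/def2-TZVP//B3LYP-D3(BJ)/def2-SVP in the gas phase.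

The standard state of a free energy for dissolved species is the fixed concentration at which each molecule is counted, a set amount per litre in place of a set gas pressure. On that footing the calculation arrives at a barrier of 30.6 kcal/mol in free energy (harmonic, 1 M) above the separated molecules at ωB97M-V/def2-TZVP//B3LYP-D3(BJ)/def2-SVP in the gas phase, and then at a barrier of 31.3 kcal/mol in free energy (low modes after Grimme, 1 M) above the separated molecules at ωB97M-V/def2-TZVP//B3LYP-D3(BJ)/def2-SVP in the gas phase.

Up to here every figure starts from the separated molecules. The two partners can also sit together as a complex, a minimum at the reactant end of the path, and that gives a second zero. Taken from there, the step stands at a barrier of 25.1 kcal/mol in electronic energy above the complex of the two partners at ωB97M-V/def2-TZVP//B3LYP-D3(BJ)/def2-SVP in the gas phase. The free-energy figures on that footing are a barrier of 27.3 kcal/mol in free energy (harmonic, 1 atm) above the complex of the two partners at ωB97M-V/def2-TZVP//B3LYP-D3(BJ)/def2-SVP in the gas phase and a barrier of 26.7 kcal/mol in free energy (low modes after Grimme, 1 atm) above the complex of the two partners at ωB97M-V/def2-TZVP//B3LYP-D3(BJ)/def2-SVP in the gas phase.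

How far apart do the two zeros lie? Counted from the complex of the two partners the barrier in electronic energy at B3LYP-D3(BJ)/def2-SVP in the gas phase is 7.7 kcal/mol higher than counted from the separated molecules. The depth of the complex is no sharp number here: in a double-zeta basis close partners borrow each other's basis functions, and that lowers both the complex and the transition state by a few kcal/mol against the separated molecules.

That leaves the product end of the path. The step closes with a -5.5 kcal/mol reaction energy in electronic energy between the minima at the two ends of the path at B3LYP-D3(BJ)/def2-SVP in the gas phase. The path also shows a -12.2 kcal/mol reaction energy in electronic energy between the minima at the two ends of the path at ωB97M-V/def2-TZVP//B3LYP-D3(BJ)/def2-SVP in the gas phase.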